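Question: for the rearrangement `C[O:5][C:6](C)(N)[CH2:3][NH:1]C>>C[O:5][CH2:3][C:6](C)(N)[NH:1]C`, follow the bond changes along the computed path and state where the transition state lies, in what order the bonds change, and how high the barrier is.

Start with what the drawn structures show. In the reactant `C[O:5][C:6](C)(N)[CH2:3][NH:1]C`, C6 is a carbon with four different neighbours: the methoxy oxygen O5, a methyl group, a primary amino group and the methylene carbon C3. C3 in turn carries N1, the nitrogen of a methylamino group. In the product `C[O:5][CH2:3][C:6](C)(N)[NH:1]C`, the two heteroatom groups have changed places across the bond that joins C3 and C6. The methoxy oxygen now sits on the methylene carbon, and the methylamino nitrogen sits on the carbon that keeps its methyl and amino groups. Four bonds are involved. C6-O5 breaks and C3-N1 breaks; C6-N1 forms and C3-O5 forms. The reacting atoms N1, C3, O5 and C6 make up a ring of four atoms at the transition state.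

Three things are open. Where do the four atoms stand at the two ends of the stretch in which the bonds change? Where along that stretch is the transition state? Do the four bonds change one after the other, and which goes first?

Two conventions are needed for the answer. For everything on bonding, bond orders are Wiberg bond orders in the IAO basis. For the energies, what follows is electronic energy at B3LYP-D3(BJ)/def2-SVP in the gas phase wherever nothing else is named, with each barrier counted from the minimum at the reactant end of the path.

The place to look near the reactant end is the carbon-oxygen bond at the substituted carbon, beside the carbon-nitrogen bond at the methylene group. In the calculation, at 1% of the stretch of the path in which the bonds change the electronic energy at B3LYP-D3(BJ)/def2-SVP in the gas phase is 22.0 kcal/mol above the minimum at the reactant end of the path, with C6-N1 at 2.43 Å (bond order 0.04), C3-O5 at 2.44 Å (0.02), C6-O5 at 1.72 Å (0.71), C3-N1 at 1.43 Å (1.02).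

The next thing to look at is the top of the profile. According to the computed path, the transition state lies at 59% of the stretch of the path in which the bonds change. The height there is a 74.4 kcal/mol barrier in electronic energy above the minimum at the reactant end of the path at B3LYP-D3(BJ)/def2-SVP in the gas phase. A single-point energy on the same geometries yields a 75.3 kcal/mol barrier in electronic energy above the minimum at the reactant end of the path at ωB97M-V/def2-TZVP//B3LYP-D3(BJ)/def2-SVP in the gas phase.

Beyond the top, the atoms to watch are the methylene carbon and its two heteroatom neighbours, the nitrogen on one side and the oxygen on the other. On this part of the profile, at 76% of the stretch of the path in which the bonds change the electronic energy at B3LYP-D3(BJ)/def2-SVP in the gas phase is 63.7 kcal/mol above the minimum at the reactant end of the path, with C6-N1 at 1.56 Å (bond order 0.82), C3-O5 at 1.99 Å (0.47), C6-O5 at 2.55 Å (0.01), C3-N1 at 1.85 Å (0.40).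

What remains is the question of sequence. At the substituted carbon, along the path C6-O5 changes before C6-N1. Between the two bonds to oxygen, along the path C6-O5 changes before C3-O5. For the two new bonds, along the path C6-N1 changes before C3-O5.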